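The forecaster could see the structures and the bonds that change. It could see no number of the calculation.

What is there to look at? The substrate meets the methyl radical in `[C@H]1(CC[C@@H](N)CC1)Nc1nn2c(cc1)[n:3][cH:7][c:5]2-c1cnc(Nc2ncc(cc2F)C(F)(F)F)nc1.[CH3:4]>>[C@H]1(NC2C=CC3=[N:3][C@@H:7]([C:5](c4cnc(nc4)Nc4c(F)cc(cn4)C(F)(F)F)N3N=2)[CH3:4])CC[C@@H](CC1)N`.

The five-membered ring of the substrate holds N3, C7 and C5 in a row. C7 carries a hydrogen, and C5 carries the pyrimidine ring. One bond forms, C7-C4, between the ring and the methyl carbon. In the drawn product C7-C5 and N3-C7 are single bonds, and the unpaired electron stands on C5.

What happens here is an addition of a small carbon radical to a carbon of a five-membered aromatic ring.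

How high should the barrier be? The forecaster reasoned that the main cost would be a partial loss of the aromatic character of the five-membered ring and of conjugation across the bicycle. It thought this ring would be less strongly aromatic than benzene. The forecaster judged that a slightly nucleophilic methyl radical would suit an electron-poor ring system. It thought an unsubstituted C7 would add almost nothing to the barrier. The forecaster expected the pyrimidine ring and the adjacent ring nitrogen to stabilise the radical developing at C5. It concluded that the step should be clearly exothermic. The forecaster pictured an early transition state, closer to methyl adding to a styrene-like double bond than to benzene.

How long should the forming bond be? The forecaster reasoned that an early transition state would mean a long C7-C4 bond.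

What does the barrier come to? For the energies, barriers count from the separate molecules, in gas-phase electronic energy.

The energies and structures were computed with OrbMol v2, which is a neural network potential.

The addition at C7 carries a 9.3 kcal/mol barrier. The blind guess of 6.0 kcal/mol for the barrier was 3.3 kcal/mol too low. The path was traced from one initial conformer.

What separates the two sides in energy? The step comes with a reaction energy of -16.4 kcal/mol between the separate, relaxed molecules of both sides.

What do the two ring bonds at C7 look like in each picture? On the reactant side the ring has C7-C5 measuring 1.38 Å in the path's first minimum and an N3-C7 distance of 1.36 Å at the path's start. The transition state has C7-C5 at 1.41 Å at the saddle point and an N3-C7 distance of 1.38 Å at the saddle point. On the product side the ring has C7-C5 of length 1.51 Å at the path's end and an N3-C7 distance of 1.47 Å at the product end of the path.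

That leaves the new bond. The product has C7-C4 at 1.53 Å at the path's end. The saddle point has C7-C4 of length 2.17 Å at the transition state. The guess of 2.31 Å for C7-C4 came out 0.14 Å too long. The potential approximates ωB97M-V/def2-TZVPD. The energy of the separated reactants was raised by four tenths of a kcal/mol, a shift fitted to DFT on steps of this kind.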